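`[CH2:2]=[CH2:3].C[C:9](=[O:5])[O:10][OH:6]`

Each alkene carbon, C2 and C3, carries two hydrogens and no other group, and the peracid has a methyl group on its carbonyl carbon C9, with O5 doubly bonded to C9 and the chain O10, O6, H6 on its single-bonded side: `[CH2:2]=[CH2:3].C[C:9](=[O:5])[O:10][OH:6]>>[CH2:2]1[CH2:3][O:6]1.C[C:9]([OH:5])=[O:10]`. As drawn, from left to right, this step is an epoxidation of an alkene by a peracid (the Prilezhaev reaction). The left side holds ethylene and peracetic acid; the right side holds ethylene oxide, a three-membered ring of two carbons and one oxygen, and acetic acid. O6 passes from O10 to the alkene: O6-O10 breaks, the new bonds C2-O6 and C3-O6 form, and C2-C3 drops to a single bond. H6 passes from O6 to O5: O6-H6 breaks and H6-O5 forms. At C9, C9-O5 drops to a single bond and O10-C9 rises to a double bond. O5 is now the hydroxyl oxygen of acetic acid and O10 its carbonyl oxygen. Each reaction energy is taken between the separate, relaxed molecules of the two sides; both levels are run on one set of geometries, from B3LYP-D3(BJ)/def2-SVP; the comparison is of electronic energies in the gas phase. The reaction energy of this step is -52.0 kcal/mol at M06-2X/def2-TZVP, -47.8 kcal/mol at ωB97M-V/def2-TZVP, a shift of +4.2 kcal/mol. Over 503 counted steps of this class, the same change of level shifts the reaction energy by +3.1 kcal/mol in the median, by +2.5 kcal/mol to +3.8 kcal/mol in eight of ten; this step is among those counted and lies over that span. For a further step of this class, the estimate of the reaction energy at ωB97M-V/def2-TZVP is the value at M06-2X/def2-TZVP plus 3.1 kcal/mol, allowing 0.7 kcal/mol, as far as that span reaches from the median; it is the shift's spread that the margin measures: how near either level comes to the true value is another matter. For this step the rule yields -52.0 kcal/mol plus 3.1 kcal/mol, that is -48.9 kcal/mol, where ωB97M-V/def2-TZVP gives -47.8 kcal/mol; the two values lie 1.1 kcal/mol apart, outside the margin.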